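One reactant, `[CH:5]#[N+:4][NH-:8]`, is a chain of three atoms, and hydrogen is all that its two ends carry. C5 bears one hydrogen and is joined by a triple bond to N4, the central atom, which has the formal positive charge. N8 is joined to N4 by a single bond and bears one hydrogen and the formal negative charge. The other reactant, `CC(=O)N(C)[CH:7]=[CH2:2]`, is an alkene whose two carbons are C7 and C2. C2 is a methylene end, with two hydrogens and no other group. C7 bears one hydrogen and an amide nitrogen, bonded directly to it. That nitrogen also carries a methyl group and an acetyl group, so the carbonyl carbon stands one bond away from the atom attached to C7. The product as drawn is `CC(=O)N(C)[C@H:7]1[NH:8][N:4]=[CH:5][CH2:2]1`. As drawn, from left to right, this step is a 1,3-dipolar cycloaddition of a nitrile imine to an alkene. Two bonds form in this step, each joining an end of the chain to a carbon of the alkene. C5-C2 forms as a new carbon-carbon bond, and N8-C7 forms as a new carbon-nitrogen bond. C2-C7 drops to a single bond, and C5-N4 drops from the triple bond of the reactant to a double bond. The product is neutral as drawn, with no formal charge on N4 or N8, and it holds a new five-membered ring. In that ring C7 bears the amide nitrogen and one hydrogen, with a defined configuration as drawn; N8 bears its hydrogen; C5 bears its hydrogen; and C2 is a ring methylene. Gas phase, electronic energies, barriers from the separated molecules; the geometries come from B3LYP-D3(BJ)/def2-SVP. Between B3LYP-D3(BJ)/def2-SVP and ωB97M-V/def2-TZVP this step's barrier moves by +4.7 kcal/mol: from 2.6 kcal/mol to 7.3 kcal/mol. Its class, 173 steps computed alike, has a median of +3.7 kcal/mol for that change, with eight of ten from +3.0 kcal/mol to +5.3 kcal/mol: this step lies inside that span. The barrier at B3LYP-D3(BJ)/def2-SVP with the class's median added came within 1.6 kcal/mol of the barrier at ωB97M-V/def2-TZVP in eight of ten or more of these steps: allow for as much on a next step of the class. Tried on this step: 6.3 kcal/mol expected, 7.3 kcal/mol found at ωB97M-V/def2-TZVP: off by 1.0 kcal/mol, inside the allowance.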